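Here is the step for today, and I want you to read it from left to right: `FC(F)[C:9](/[CH:2]=[CH:6]/CCC[CH:7]=[CH2:4])=[CH2:8]>>FC(F)[C:9]1=[CH:2][C@H:6]2CCC[C@H:7]2[CH2:4][CH2:8]1`. The forecaster thought that the chain of three carbons joining C6 to C7 would hold the two reacting ends near each other. The step drawn here, read from left to right, is an intramolecular Diels-Alder reaction.

What can you read off the drawing? On the left you have one open chain with two unsaturated parts. C8, C9, C2 and C6 make up the diene, with a difluoromethyl group on C9, and C7 and C4 make up the terminal alkene. On the right you see a six-membered ring fused to a five-membered ring. Which bonds change? C6-C7 and C8-C4 form, and those are the two new bonds. C2-C9 rises to a double bond. C6-C2, C9-C8 and C7-C4 each drop to a single bond.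

How high should the climb be? The forecaster reasoned that the alkene carried no activating group and that little charge transfer would help. It expected the difluoromethyl group on C9 to be only mildly withdrawing. It also expected no great lowering of the barrier from that group. The short chain should make the approach somewhat harder, which would put the barrier a little above that of an unlinked pair of the same kind.

What about the two new bonds? The forecaster reasoned that the chain would pull C6-C7 together and make it the shorter of the two. At the free ends, C8-C4 should be the longer one.

And where on the path should the saddle point lie? The forecaster reasoned that both distances would lie between contact and bonding and that the diene would be only partly flattened. To the forecaster, this pointed to a central transition state.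

Now let us turn to the calculation. Here the level is M06-2X/def2-TZVP//B3LYP-D3(BJ)/def2-SVP in the gas phase, energies are told in electronic energy and a barrier is measured from the reactant at its lowest located minimum, save where something else is named. How high is the climb, then? The calculation gives a barrier of 24.8 kcal/mol at M06-2X/def2-TZVP//B3LYP-D3(BJ)/def2-SVP in the gas phase, in electronic energy, above the reactant at its lowest located minimum. The blind forecast of 27.0 kcal/mol for the barrier in electronic energy above the reactant at its lowest located minimum at M06-2X/def2-TZVP//B3LYP-D3(BJ)/def2-SVP in the gas phase was 2.2 kcal/mol too high. Across the whole step, you get a reaction energy of -38.0 kcal/mol at M06-2X/def2-TZVP//B3LYP-D3(BJ)/def2-SVP in the gas phase, in electronic energy, between the reactant and the product, each at its lowest located minimum. The path has a single stage, and the saddle point on it has a single imaginary frequency of 474i cm-1.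

Next, take the distances, one bond at a time. The optimised saddle point has a C6-C7 distance of 2.37 Å at the transition state. The forecast of 2.15 Å for C6-C7 was 0.22 Å too short. Its other new bond comes with a C8-C4 distance of 2.15 Å. The forecast of 2.35 Å for C8-C4 was 0.20 Å too long. For comparison, the path ends with a C6-C7 distance of 1.55 Å at the product end of the path and a C8-C4 distance of 1.53 Å.

Before we go on, you need one definition: by bond order is meant the Wiberg bond order in the IAO basis, by charge the IAO charge, at B3LYP-D3(BJ)/def2-SVP. How far have the new bonds come at the saddle point? You find a C6-C7 bond order of 0.29 at the transition state and a C8-C4 bond order of 0.41. And the bonds of the old framework? There you read a C2-C9 bond order of 1.33, a C6-C2 bond order of 1.53 and a C9-C8 bond order of 1.44, and the alkene has a C7-C4 bond order of 1.53. In the motion across the saddle point, C6-C7 makes up 38% of the stretching of the two forming bonds in the imaginary mode, and C8-C4 makes up 62% of the stretching of the two forming bonds in the imaginary mode. Now put the new bonds on a scale from start to finish: C6-C7 stands at 30% of its change in bond order at the transition state, and C8-C4 stands at 41% of its change in bond order. The two forming bonds have made 35% of their change in bond order on average. So where on the path does the saddle point lie? The blind forecast that the transition state would be central does not hold: this is an early transition state.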